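In `C[SiH:2](C)[O:5]/[CH:7]=[CH:9]\[C:6](c1cccc(F)c1)=[O:8]>>C[SiH:2](C)[O:8]/[C:6](c1cccc(F)c1)=[CH:9]\[CH:7]=[O:5]` the bond to be made is O8-Si2 and the bond to be broken is O5-Si2. The step drawn here, read from left to right, is a 1,5-shift of a silyl group between the two oxygens of a silyl enol ether of a 1,3-dicarbonyl compound.

The reactant `C[SiH:2](C)[O:5]/[CH:7]=[CH:9]\[C:6](=[O:8])c1cccc(F)c1` is a neutral molecule whose reacting part is an open chain. Its silicon atom Si2 carries two methyl groups and one hydrogen, and its one bond to oxygen is O5-Si2. O5 is bonded to C7, which carries one hydrogen and is joined by a double bond to C9. C9 also carries one hydrogen and is joined by a single bond to C6. C6 is the carbonyl carbon of a ketone: it is double-bonded to O8 and carries an aromatic ring, on which a fluorine stands meta to the point of attachment. As drawn, O5 and C6 stand cis across the C9-C7 double bond. The chain O5, C7, C9, C6, O8 thus links the two oxygens, and its two carbon ends differ: C7 bears hydrogen, C6 the aromatic ring.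

O8-Si2 forms and O5-Si2 breaks, while the two methyl groups and the hydrogen stay on Si2. C6-C9 rises to a double bond and C7-O5 rises to a double bond. O8-C6 drops to a single bond and C9-C7 drops to a single bond. No bond of the aromatic ring changes. The product `C[SiH:2](C)[O:8]/[C:6](=[CH:9]\[CH:7]=[O:5])c1cccc(F)c1` is an isomer of the reactant, with a new aldehyde group at C7 and a new silyl enol ether at C6, where O8 now bears Si2. As drawn, O8 and C7 stand cis across the new double bond.

Barriers from the reactant at its lowest located minimum, in electronic energy, in the gas phase, on geometries optimised at B3LYP-D3(BJ)/def2-SVP. 7.6 kcal/mol at B3LYP-D3(BJ)/def2-SVP, 7.6 kcal/mol at ωB97M-V/def2-TZVP: this step's barrier moves by 0.0 kcal/mol between the two. Its class, 96 steps computed alike, has a median of +0.1 kcal/mol for that change, with eight of ten from -0.4 kcal/mol to +0.6 kcal/mol: this step lies inside that span. A small median move, +0.1 kcal/mol: what counts on a next step of this class computed alike is the allowance, 0.5 kcal/mol around the barrier at B3LYP-D3(BJ)/def2-SVP with the median added: it held in eight of ten or more of these steps. This step's own sum, 7.7 kcal/mol, misses its barrier at ωB97M-V/def2-TZVP by 0.1 kcal/mol: within the allowance; with nothing added the two barriers lie 0.0 kcal/mol apart; this step is one of the 96 steps counted.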